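The forecaster thought of an azide with no activating group and of a thermally slow addition. The reaction as drawn is `C=CC[N:3]=[N+:7]=[N-:6].C/[CH:5]=[CH:9]\OC(F)(F)F>>C=CC[N:3]1[N:7]=[N:6][C@H:5](C)[C@@H:9]1OC(F)(F)F`. As drawn, from left to right, this step is a 1,3-dipolar cycloaddition of an azide to an alkene. Partner A is `C=CC[N:3]=[N+:7]=[N-:6]`, which bears N3, N6 and N7, and partner B is `C/[CH:5]=[CH:9]\OC(F)(F)F`, which bears C5 and C9.

What can be read off the drawing? N3 is the azide nitrogen that carries the allyl chain, N7 is the central nitrogen with the formal positive charge, and N6 is the terminal nitrogen with the formal negative charge. On the alkene, C5 bears a methyl group and C9 bears the oxygen of the trifluoromethoxy group, and the two groups stand cis as drawn. Two bonds form, N3-C9 and N6-C5, so the product holds a five-membered ring of N3, N7, N6, C5 and C9. In the drawing, C9-C5 drops to a single bond and N3-N7 drops to a single bond.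

How high should the climb be? The forecaster reasoned that the oxygen on C9 would donate into the double bond. It thought that the trifluoromethyl group would pull much of that donation back and leave the alkene only mildly nucleophilic. The forecaster concluded that neither partner would hurry the addition. It expected a further increase in the free-energy barrier from the loss of translational and rotational entropy when two molecules combine.

Where should the two new bonds stand at the transition state? The forecaster reasoned that the oxygen on C9 would raise the electron density at C5. It judged that the terminal N6 would be the more electrophilic end of the azide. It expected N6-C5 to be the shorter of the two forming bonds.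

What should the transition state look like? The forecaster judged the reaction to be roughly thermoneutral to mildly exergonic in free energy. It reasoned that this balance should give a balanced geometry, and it concluded that the transition state should be central.

What does the calculation find on the way from the two molecules to the ring? The path has a single stage, and its saddle point has a single imaginary frequency of 423i cm-1.

Now the two forming bonds, one at a time, starting at the oxygen-bearing carbon. The optimised structure has N3-C9 at 2.18 Å at the transition state. The forecast of 2.28 Å for N3-C9 was 0.10 Å too long, which counts as a hit. At the methyl-bearing carbon, the saddle point shows N6-C5 at 2.09 Å. The forecast of 2.15 Å for N6-C5 was 0.06 Å too long, which counts as a hit. N3-C9 at the transition state, 2.18 Å, is longer than N6-C5, 2.09 Å. The finished ring has N3-C9 at 1.43 Å at the product end of the path and N6-C5 at 1.48 Å.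

How is the motion across the saddle point shared? Of the stretching of the two forming bonds in the imaginary mode, N3-C9 makes up 41%, and of the stretching of the two forming bonds in the imaginary mode, N6-C5 makes up 59%.

How far on the way to the product has the saddle point come? By bond order is meant the Wiberg bond order in the IAO basis, by charge the IAO charge, at B3LYP-D3(BJ)/def2-SVP. The saddle point has N3-C9 with a bond order of 0.31 at the transition state and N6-C5 with a bond order of 0.38. The bonds already present in the partners appear as C9-C5 with a bond order of 1.49, N3-N7 with a bond order of 1.43 and N7-N6 with a bond order of 2.06. N3-C9 has covered 30% of the way to its product bond order, and N6-C5 has covered 39% of the way to its product bond order. The two forming bonds have made 34% of their change in bond order on average, and the structure has a synchronicity of 0.88 at the transition state. The blind forecast that the transition state would be central does not hold: the transition state is early.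

Does charge pass between the partners at this point? Partner A has taken up 0.06 e of charge at the transition state, and partner B has given up 0.06 e of charge at the transition state.

The question now is cost. The setting, unless another is named: free energy (low modes after Grimme, 1 atm), ωB97M-V/def2-TZVP//B3LYP-D3(BJ)/def2-SVP, the gas phase, with a barrier measured from the separated molecules.

How does the electronic climb divide between the two partners and their attraction? The 23.7 kcal/mol of electronic energy to distort partner A, the 9.2 kcal/mol of electronic energy to distort partner B and the electronic interaction energy of -19.2 kcal/mol between them add up to the barrier of 13.7 kcal/mol in electronic energy above the separated molecules at B3LYP-D3(BJ)/def2-SVP in the gas phase. The electronic distortion energy of partner B at B3LYP-D3(BJ)/def2-SVP in the gas phase, 9.2 kcal/mol, is smaller than that of partner A, 23.7 kcal/mol.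

Does a surrounding medium change that electronic climb? The barrier, counted from the separated molecules, rises by 1.6 kcal/mol on the way from the gas phase into a conductor-like polarizable continuum model of acetonitrile, at B3LYP-D3(BJ)/def2-SVP, in electronic energy. The barrier, counted from the separated molecules, moves by 0.1 kcal/mol on the way from the gas phase into the SMD (solvation model based on density) continuum model of acetonitrile, at B3LYP-D3(BJ)/def2-SVP, in electronic energy: the two values count as about the same.

How does the whole step balance out between its two ends? The step closes with a reaction energy of -16.9 kcal/mol at ωB97M-V/def2-TZVP//B3LYP-D3(BJ)/def2-SVP in the gas phase, in free energy (low modes after Grimme, 1 atm), between the separate, relaxed molecules of the two sides. At this level, the step is more exergonic than the forecaster expected.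

That leaves the height of the free-energy barrier. The barrier in free energy (low modes after Grimme, 1 atm) above the separated molecules in the gas phase, always with the saddle point and the minima on both sides as optimised at B3LYP-D3(BJ)/def2-SVP, comes to 28.9 kcal/mol at B3LYP-D3(BJ)/def2-SVP, 34.9 kcal/mol at M06-2X/6-311+G(d,p), 29.2 kcal/mol at PBE0-D3(BJ)/def2-SVP, 33.3 kcal/mol at ωB97X-D/def2-SVP and 36.2 kcal/mol at ωB97M-V/def2-TZVP. The blind forecast of 30.0 kcal/mol for the barrier in free energy (low modes after Grimme, 1 atm) above the separated molecules at ωB97M-V/def2-TZVP//B3LYP-D3(BJ)/def2-SVP in the gas phase was 6.2 kcal/mol too low.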